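Question: Follow the step `[CH2:4]=[S+:1][O-:9].C[C:7](C)=[CH:3]c1ncco1>>C[C:7]1(C)[O:9][S:1][CH2:4][C@@H:3]1c1ncco1` from its reactant end toward its product end, and state where the transition state lies and how high the barrier is.

As drawn, from left to right, this step is a 1,3-dipolar cycloaddition of a sulfine (a thiocarbonyl oxide) to an alkene.

The reactant end holds two partners. One partner, `[CH2:4]=[S+:1][O-:9]`, is a chain of three heavy atoms: the methylene carbon C4 is doubly bonded to S1, which carries the formal positive charge, and S1 is singly bonded to O9, which carries the formal negative charge. The other partner, `C[C:7](C)=[CH:3]c1ncco1`, has a double bond between C7 and C3. C7 bears two methyl groups. C3 bears one hydrogen and an oxazole ring, a five-membered ring of one oxygen, one nitrogen and three carbons, attached through the ring carbon that lies between its oxygen and its nitrogen. As drawn, that ring keeps all its bonds.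

Now compare the drawn product, `C[C:7]1(C)[O:9][S:1][CH2:4][C@@H:3]1c1ncco1`. Two bonds form. C4-C3 is a new bond between the methylene carbon and the carbon that bears the oxazole ring, and O9-C7 is a new bond between the oxygen and the carbon with the two methyl groups. C4-S1 drops to a single bond, and C3-C7 drops to a single bond. Read around the drawn product, the new ring has five atoms: C7, O9, S1, C4 and C3. The formal charges on S1 and O9 are gone, and C3 now has four different substituents.

From here on the account rests on the calculation. In what comes, energies are given in electronic energy at B3LYP-D3(BJ)/def2-SVP in the gas phase, unless something else is named, and a barrier is counted from the complex of the two partners. Likewise, the bond orders are of Wiberg's kind, in the IAO basis. The path runs in one stage.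

How far apart do C4 and C3 stand on this path, and O9 and C7? 26% into the stretch of the path in which the bonds change, the electronic energy at B3LYP-D3(BJ)/def2-SVP in the gas phase stands at 14.0 kcal/mol above the complex of the two partners; C4-C3 is 2.45 Å long (bond order 0.17), O9-C7 is 2.29 Å long (0.17).

Where does the transition state lie? The transition state lies at 42% of the stretch of the path in which the bonds change.

How high is the barrier? The calculation gives a barrier of 16.5 kcal/mol in electronic energy above the complex of the two partners at B3LYP-D3(BJ)/def2-SVP in the gas phase. Beside that value stands a barrier of 24.1 kcal/mol in electronic energy above the complex of the two partners at ωB97M-V/def2-TZVP//B3LYP-D3(BJ)/def2-SVP in the gas phase.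

How far have the bond changes come at that saddle point? Judged by how far the bond changes have come, the transition state is early.

The pairs C4 with C3 and O9 with C7 come up again. 48% into the stretch of the path in which the bonds change, the electronic energy at B3LYP-D3(BJ)/def2-SVP in the gas phase stands at 16.0 kcal/mol above the complex of the two partners; C4-C3 is 2.18 Å long (bond order 0.45), O9-C7 is 2.08 Å long (0.39). At 48% of that stretch the path is not yet at its end: the energy there lies 50.3 kcal/mol above the minimum at the product end of the path. The step has a reaction energy of -34.3 kcal/mol in electronic energy between the minima at the two ends of the path at B3LYP-D3(BJ)/def2-SVP in the gas phase. The def2-SVP basis is too small for the bonds of oxidised sulfur. For steps of this kind the more reliable ωB97M-V/def2-TZVP puts the reaction energy about 4 kcal/mol higher than B3LYP-D3(BJ)/def2-SVP does, which would make it about -30 kcal/mol for this step.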